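`C1CC1/[CH:7]=[CH:5]/COC/[CH:2]=[CH:4]/[CH:3]=[CH2:9]`

Reading the groups off the drawing: a cyclopropyl group sits on C7, C5 carries a methylene leading to the ether oxygen, C2 carries the other methylene on that oxygen, and C9 is a bare methylene end, in `C1CC1/[CH:7]=[CH:5]/COC/[CH:2]=[CH:4]/[CH:3]=[CH2:9]` going to `C1CC1[C@@H:7]1[CH2:9][CH:3]=[CH:4][C@H:2]2COC[C@H:5]21`.

As drawn, from left to right, this step is an intramolecular Diels-Alder reaction.

The reactant is one open chain. Its diene runs from C9 through C3 and C4 to C2, and the two methylenes and the oxygen tie C2 to the separate double bond between C5 and C7. The product has two fused rings. The six-membered ring is made of C7, C9, C3, C4, C2 and C5, with its one double bond between C3 and C4. The five-membered ring is made of C2, C5, the two methylenes and the oxygen, and C2-C5 is the bond the two rings share. On the product side C9-C7 is a new bond and C2-C5 is a new bond. Nothing drawn in the reactant is gone outright: C9-C3 drops to a single bond, C4-C2 drops to a single bond, C7-C5 drops to a single bond, and C3-C4 rises to a double bond. C2, C5 and C7 are drawn as stereocentres, each with one hydrogen.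

The two levels differ in how the energy is computed, not in the structures: the geometries are those of B3LYP-D3(BJ)/def2-SVP; the comparison is of electronic energies in the gas phase; reaction energies are differences between the reactant and the product, each at its lowest located minimum.

This step's reaction energy is -35.3 kcal/mol at B3LYP-D3(BJ)/def2-SVP and -28.7 kcal/mol at B3LYP-D3(BJ)/def2-TZVP, a shift of +6.6 kcal/mol.

Among the 360 steps counted for this class, the same change of level shifts the reaction energy by +6.1 kcal/mol in the median, by +5.0 kcal/mol to +7.9 kcal/mol in eight of ten; this step is among those counted and lies inside that span.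

For a further step in this class, the class's rule gives that step's reaction energy at B3LYP-D3(BJ)/def2-TZVP as the one at B3LYP-D3(BJ)/def2-SVP plus 6.1 kcal/mol, allowing 1.8 kcal/mol, as far as that span reaches from the median; such a margin covers the move from one level to the other and says nothing of the error left at the second.

For this step the rule yields -35.3 kcal/mol plus 6.1 kcal/mol, that is -29.2 kcal/mol; the value computed at B3LYP-D3(BJ)/def2-TZVP is -28.7 kcal/mol; the two values lie 0.5 kcal/mol apart, inside the margin. This step's reaction energy is better taken from ωB97M-V/def2-TZVP, which on the same geometries gives -39.0 kcal/mol.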